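Notes on `[H]/N=[C:6](/[NH:5][CH:4]=O)[CH3:3]>>O=[CH:4][CH3:3].N=[C:6]=[NH:5]`, read straight off the drawing. C6 carries the methyl group C3 and two nitrogens: an imine nitrogen, doubly bonded and bearing its own hydrogen, and N5, singly bonded. C6 has no hydrogen of its own. N5 bears one hydrogen and the formyl group, whose carbon is C4, and C4 has a hydrogen and a doubly bonded oxygen on it. The reactant `[H]/N=[C:6](\[CH3:3])[NH:5][CH:4]=O` is an open-chain amidine with a formyl group on one nitrogen. Sorted by what happens to the bonds, this step stands with steps that start from one molecule, from two public data sets, recomputed alike, in which likewise a carbon-carbon bond forms, a carbon-carbon bond breaks, a carbon-nitrogen bond breaks and a carbon-nitrogen single bond becomes a double bond. The sorting looks at the changing bonds and at which of them share an atom, at nothing beyond in the molecule; the members hold up to 10 non-hydrogen atoms. Here the four changing bonds all lie among C3, C4, N5 and C6. C3-C4 forms, which hands the methyl group from C6 to the formyl carbon. C3-C6 breaks. N5-C4 breaks, which parts the formyl carbon from the nitrogen. C6-N5 rises to a double bond. At the saddle point the reacting atoms C3, C4, N5 and C6 form a ring of four atoms. One molecule gives two: acetaldehyde `[CH3:3][CH:4]=O`, where C4 now bears the methyl group, and carbodiimide `N=[C:6]=[NH:5]`, where C6 bears just its two nitrogens, each by a double bond. The geometries come from B3LYP-D3(BJ)/def2-SVP; the barriers, electronic energies in the gas phase, count from the minimum at the reactant end of the path. 95.4 kcal/mol at B3LYP/def2-SVP, 95.2 kcal/mol at B3LYP-D3(BJ)/def2-SVP: this step's barrier moves by -0.2 kcal/mol between the two. For that change the class's median is -0.6 kcal/mol over 162 steps computed alike; eight of ten lie between -1.7 kcal/mol and +0.2 kcal/mol; this step lies inside that span. The class's median move, -0.6 kcal/mol, is smaller than the allowance, so it is the allowance that counts; the barrier at B3LYP-D3(BJ)/def2-SVP of a next step computed alike is estimated by its barrier at B3LYP/def2-SVP with the class's median added, give or take 1.1 kcal/mol: of the steps counted, eight of ten or more bear that out. With nothing added this step's barriers at B3LYP/def2-SVP and at B3LYP-D3(BJ)/def2-SVP lie 0.2 kcal/mol apart; the class's median added gives a sum of 94.8 kcal/mol, 0.4 kcal/mol away: within the allowance; for this one step adding the median widens the miss. The 162 steps counted include this step.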